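`CC[C@@]1(C(=O)OC)C[C@:7]2(C)[N:9]=[CH:8][C@H:3]1[N:1]=[N:5]2`

C7 carries a methyl group and C3 one hydrogen, a methylene group stands next to C7, and the ring carbon next to C3 bears an ethyl group and a methyl ester, in the reaction as drawn: `CC[C@@]1(C(=O)OC)C[C@:7]2(C)[N:9]=[CH:8][C@H:3]1[N:1]=[N:5]2>>CC[C@@]1(C(=O)OC)C[C:7](C)=[N:9][CH:8]=[CH:3]1.[N:1]#[N:5]`. The step drawn here, read from left to right, is a retro-Diels-Alder loss of dinitrogen from the bridged adduct of an azine and an alkene or allene.

The left side is one molecule, `CC[C@@]1(C(=O)OC)C[C@:7]2(C)[N:9]=[CH:8][C@H:3]1[N:1]=[N:5]2`, a bicycle with C7 and C3 as its bridgeheads. Three bridges of two atoms each join them: N5 and N1, linked by a double bond; N9 and C8, also linked by a double bond; and the methylene group with the ester-bearing carbon. Each of the three rings in this bicycle has six members. The right side is two molecules. One is `CC[C@]1(C(=O)OC)[CH:3]=[CH:8][N:9]=[C:7](C)C1`, a single six-membered ring of N9 and five carbons; the other is `[N:1]#[N:5]`, dinitrogen, built from N1 and N5.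

Two bonds break, C7-N5 and N1-C3, and these are the only links between the nitrogen pair and the rest of the skeleton. The N5-N1 bond rises to a triple bond. In the ring that remains, C7-N9 rises to a double bond, C3-C8 rises to a double bond, and C8-N9 drops to a single bond. Every pair of atoms bonded on the right is already bonded on the left. C7 and C3 are stereocentres on the left, and on the right each is a doubly bonded ring carbon.

Throughout this class one molecule becomes two; both reaction energies are taken between the separate, relaxed molecules of the two sides, the reactant side's energy being taken off the product side's; a single level serves throughout, B3LYP-D3(BJ)/def2-SVP in the gas phase, for geometries and harmonic frequencies too. A correction of -4.0 kcal/mol leads from this step's reaction energy of -32.5 kcal/mol in electronic energy to -36.5 kcal/mol with zero-point energy. The correction is a change in zero-point energy, the energy that every vibration keeps even at absolute zero: two molecules made from one have fewer vibrations together than the one had. Across all classes, over 8,144 computed steps in which one molecule becomes two (none larger than 24 non-hydrogen atoms), the median correction is -3.8 kcal/mol, four in five from -5.0 kcal/mol to -2.4 kcal/mol; where no class is known, take 3.8 kcal/mol off the electronic reaction energy and keep a margin of 1.4 kcal/mol. For the 538 steps counted in this class alone the correction has a median of -4.1 kcal/mol and spans -4.4 kcal/mol to -3.8 kcal/mol in four cases of five; this step's own correction lies inside that range. For a further step of the class: take 4.1 kcal/mol off its electronic reaction energy to obtain the one with zero-point energy; margin 0.3 kcal/mol (how far that range reaches from its median); the margins told here describe the correction's spread, not the reaction energy's accuracy. On this step the coarser rule gives -36.3 kcal/mol against -36.5 kcal/mol computed: 0.2 kcal/mol apart, inside the coarser rule's margin of 1.4 kcal/mol. With the class known, -32.5 kcal/mol less 4.1 kcal/mol comes to -36.6 kcal/mol, which leaves 0.1 kcal/mol to the computed -36.5 kcal/mol, inside the class's margin of 0.3 kcal/mol; on this step the class's rule is the closer of the two.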